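Groups on the reacting atoms, as drawn. In the methyl ketene `C[CH:2]=[C:5]=O`, C2 carries a methyl group and one hydrogen and is double-bonded to C5. C5 is the central ketene carbon and also holds an unlabelled oxygen through a double bond. In the trifluoromethyl ketene `FC(F)(F)C=[C:8]=[O:4]`, the substituted carbon has no label: it carries the trifluoromethyl group and one hydrogen and is double-bonded to C8. C8 is the central ketene carbon here, and O4 is double-bonded to it.

Note for later: the two molecules do not contribute the same kinds of atom. The methyl ketene brings two carbons, C2 and C5. The trifluoromethyl ketene brings its central carbon C8 and its oxygen O4. Its substituted carbon gains no new bond, and neither does the unlabelled oxygen on C5.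

Now the change itself. C2-C8 forms and C5-O4 forms. C2-C5 drops to a single bond, and C8-O4 drops to a single bond.

The product is `C[C@@H:2]1[C:5](=O)[O:4]/[C:8]1=C\C(F)(F)F`. It has a four-membered ring made of three carbons and one oxygen. Going round it: C2, C5, O4, C8, back to C2.

Where everything ends up: the methyl group and the hydrogen remain on C2, which is now a ring carbon, drawn as a stereocentre, lying between C5 and C8. C5 keeps its unlabelled oxygen as a carbonyl group, and O4 next to it makes this part of the ring an ester. O4 is the ring oxygen, bonded to C5 and C8. C8 keeps its double bond to the carbon with the trifluoromethyl group and the hydrogen, and that double bond now lies outside the ring, with its geometry defined in the drawing. So the methyl group sits directly on the ring, while the trifluoromethyl group sits on the alkene carbon outside it.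

This reaction's class has a card, which rests on 35 reactions of our own computing; each is, as drawn, a [2+2] cycloaddition of two ketenes to a 4-alkylidene beta-lactone (the diketene type), and has a path that joins its two ends; all of them pair two monosubstituted ketenes, have an acceptor group, an alkyl group or a group bound through O, N, S or Se as their varied group, and have 11 to 14 non-hydrogen atoms in all. Energies are electronic energies at ωB97M-V/def2-TZVP//B3LYP-D3(BJ)/def2-SVP in the gas phase; a barrier counts from the separated molecules. On the card the middle eight tenths of the barriers run from 11.2 kcal/mol to 25.5 kcal/mol, around a median of 18.5 kcal/mol. The card's test on itself: each member is left out in turn and given the median of the others; the mean absolute error is 4.8 kcal/mol, and 26% of the estimates lie within two kcal/mol. This reaction's own estimate, made without it, is 18.9 kcal/mol. Computed for this reaction itself, the barrier is 14.2 kcal/mol. That lies inside the span of the card's middle eight tenths. The estimate missed by 4.7 kcal/mol, too high; that is about as large as the card's mean error of 4.8 kcal/mol. At the saddle point, for C2-C8 eight of ten of the card's reactions have 1.63 Å to 1.89 Å, the card estimates 1.72 Å, and the calculation gives 1.70 Å; for C5-O4 eight of ten of the card's reactions have 2.35 Å to 2.48 Å, the card estimates 2.41 Å, and the calculation gives 2.40 Å. Judged by how far the bond changes have come, the transition state is early.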